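`FC(F)(F)[C:8]([CH:3]=[CH2:7])=[CH2:4].c1cncc(C[CH:6]=[O:2])c1`

When I change only the group on C8 of a diene, which other quantity goes along with the barrier? I start from one member, the trifluoromethyl one, and draw it: `FC(F)(F)[C:8]([CH:3]=[CH2:7])=[CH2:4].c1cncc(C[CH:6]=[O:2])c1>>FC(F)(F)[C:8]1=[CH:3][CH2:7][C@@H:6](Cc2cccnc2)[O:2][CH2:4]1`. The diene is `[CH2:7]=[CH:3][C:8](=[CH2:4])C(F)(F)F`. Its partner is the aldehyde `[O:2]=[CH:6]Cc1cccnc1`, and that partner stays the same in all four members. I read the new bonds off the drawing. C7 joins C6. C4 joins O2. So two bonds form, C7-C6 and C4-O2, and the product holds a ring of six atoms: C8, C3, C7, C6, O2, C4. C6-O2 drops to a single bond. C7-C3 drops to a single bond, and so does C8-C4. C3-C8 rises to a double bond. All four members share this bond change, and in each the reacting atoms form a ring of six atoms at the transition state.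

What differs? Only the group on C8. The formyl diene is `[CH2:7]=[CH:3][C:8](=[CH2:4])C=O`, the chloro diene `[CH2:7]=[CH:3][C:8](=[CH2:4])Cl`, the fluoro diene `[CH2:7]=[CH:3][C:8](=[CH2:4])F`. C8 takes no new bond itself. It stands directly beside C4, which bonds to O2, and beside C3, which links it to C7. I sort the four by the atom attached to C8. The trifluoromethyl and formyl groups attach through carbon. The chloro and fluoro members carry a single halogen atom there.

How high is each climb? I settle the ground for the energies: here the level is ωB97M-V/def2-TZVP//B3LYP-D3(BJ)/def2-SVP in the gas phase, energies are told in electronic energy and a barrier is measured from the separated molecules, save where something else is named. In rising order of the barrier in electronic energy above the separated molecules at ωB97M-V/def2-TZVP//B3LYP-D3(BJ)/def2-SVP in the gas phase: the formyl member, 19.4 kcal/mol; the trifluoromethyl member, 21.8 kcal/mol; the chloro member, 25.0 kcal/mol; the fluoro member, 27.7 kcal/mol.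

Now I take one other quantity at a time, the reaction energy to begin with. In rising order of the reaction energy in electronic energy between the separate, relaxed molecules of the two sides at ωB97M-V/def2-TZVP//B3LYP-D3(BJ)/def2-SVP in the gas phase: the formyl member, -32.8 kcal/mol; the trifluoromethyl member, -31.3 kcal/mol; the chloro member, -29.7 kcal/mol; the fluoro member, -27.6 kcal/mol. Does the reaction energy go along with the barrier here? Among the four members, the reaction energy between the separate, relaxed molecules of the two sides rises with the barrier in electronic energy above the separated molecules at ωB97M-V/def2-TZVP//B3LYP-D3(BJ)/def2-SVP in the gas phase.

I turn to the transition state itself. For that I fix my terms: bond orders are Wiberg bond orders in the IAO basis and charges are IAO charges, at B3LYP-D3(BJ)/def2-SVP. Where does the saddle point stand on the path? The transition state is central in all four members. How far have the two new bonds come? I look at the formyl member now. C7-C6 has covered 44% of the way to its product bond order at the transition state of the formyl member, and C4-O2 has covered 39% of the way to its product bond order. Now the fluoro member. C7-C6 has covered 50% of the way to its product bond order at the transition state of the fluoro member, and C4-O2 has covered 37% of the way to its product bond order.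

Then the atom beside the varied group. C4 bonds to O2. I check its charge in each member. I read C4 with a charge of -0.11 e at the transition state of the formyl member and C4 with a charge of -0.12 e at the transition state of the trifluoromethyl member. The other two members carry C4 with a charge of -0.14 e at the transition state of the chloro member and C4 with a charge of -0.18 e at the transition state of the fluoro member. Does the charge on C4 at the transition state go along with the barrier here? Among the four members, in every pair that differs in both, the lower barrier in electronic energy above the separated molecules at ωB97M-V/def2-TZVP//B3LYP-D3(BJ)/def2-SVP in the gas phase goes with the less negative charge on C4 at the transition state; in two further pairs the barrier differs though that charge does not.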